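`CCC[S@@:4](=[O:8])[S:6][CH3:1]`

Of the bonds H1-O8, H1-C1 and S6-S4, which are made and which broken in `CCC[S@@:4](=[O:8])[S:6][CH3:1]>>CCC[S:4][OH:8].[S:6]=[CH2:1]`?

As drawn, from left to right, this step is a syn elimination of a thiosulfinate over five centres, giving a thiocarbonyl compound and a sulfenic acid.

H1-O8 forms. H1-C1 and S6-S4 break. H1 passes from C1 to O8, and S6 leaves S4.

What does the reactant carry at these atoms? The reactant `CCC[S@@:4](=[O:8])[S:6][CH3:1]` has S4 bonded to a propyl chain, to O8 and to S6, with its configuration marked in the drawing. S6 bears the methyl group whose carbon is C1, and H1 is one of that group's hydrogens.

And the bonds S4-O8 and C1-S6? S4-O8 drops to a single bond, and C1-S6 rises to a double bond.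

Which two molecules result? The sulfenic acid `CCC[S:4][OH:8]` has the former H1 on O8. The thiocarbonyl compound `[CH2:1]=[S:6]` holds C1 and S6, with two hydrogens on C1.

Nothing was optimised in a solvent model: the gas-phase geometries are kept, and the energy in such a model is computed on them as they are; the level is B3LYP-D3(BJ)/def2-SVP throughout, and the kind of energy is electronic; every barrier is taken from the reactant at its lowest located minimum.

This step's barrier is 17.7 kcal/mol in the gas phase and 18.9 kcal/mol in a conductor-like polarizable continuum model of acetonitrile; the shift with the change of medium is +1.2 kcal/mol.

Looking at all 89 counted steps of this class, the median shift of the barrier is +0.9 kcal/mol; eight of ten lie between +0.1 kcal/mol and +1.5 kcal/mol; this step is one of the counted; it lies within that span.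

Should a further step of the class come up, add 0.9 kcal/mol to its barrier in the gas phase to estimate the one in the conductor-like model of acetonitrile, in most cases within 0.8 kcal/mol, the span's greatest distance from the median; that margin is on the change of medium alone; the margin of this class is larger than half of its median shift (0.8 kcal/mol against 0.9 kcal/mol): in eight of ten counted steps the barrier shifts the same way, by +0.1 kcal/mol at one end and +1.5 kcal/mol at the other.

Carried out on this step, the rule gives 17.7 kcal/mol plus 0.9 kcal/mol, that is 18.6 kcal/mol, and the calculation in the conductor-like model of acetonitrile has 18.9 kcal/mol, so that 0.3 kcal/mol lies between the two, inside the margin; with nothing added the gap would be 1.2 kcal/mol.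

How often such an estimate holds was counted on some computed cases of the class; for further cases it may hold less often.

The def2-SVP basis is too small for the bonds of oxidised sulfur. On the same geometries the more reliable ωB97M-V/def2-TZVP gives this step a gas-phase barrier of 27.8 kcal/mol.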